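The bonds to be made in `COc1ccc([CH:2]=[N+:3]=[N-:9])cc1.FC(F)(F)[C:7]#[CH:5]>>COc1ccc([C@@H:2]2[N:3]=[N:9][C:7](C(F)(F)F)=[CH:5]2)cc1` are C2-C5 and N9-C7. No bond has to break outright. C2-N3 drops to a single bond. C5-C7 is drawn triple in the alkyne and double in the product, and N3-N9 is drawn double on both sides of the arrow.

The diazo compound `COc1ccc([CH:2]=[N+:3]=[N-:9])cc1` has C2 carrying the para-methoxyphenyl group and one hydrogen, with N3 and N9 as a chain on it, the formal plus charge on N3 and the formal minus charge on N9. The alkyne `[CH:5]#[C:7]C(F)(F)F` has a hydrogen on C5 and the trifluoromethyl group on C7. Read as a three-atom chain, the diazo unit has C2 and N9 as its two ends, and these are the atoms that take up the alkyne carbons: C2 bonds to C5, the carbon with the hydrogen, and N9 bonds to C7, the carbon with the trifluoromethyl group.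

The product `COc1ccc([C@H:2]2[CH:5]=[C:7](C(F)(F)F)[N:9]=[N:3]2)cc1` is a five-membered ring, running C2, N3, N9, C7, C5 and back to C2. C2 is now a saturated ring carbon with four single bonds: to the aryl group, to its hydrogen, to N3 and to C5. N9 is bonded to C7, C7 and C5 share the ring's carbon-carbon double bond, and the formal charges on the nitrogens are gone. C2-C5 and N9-C7 form in the same step, and at the saddle point the reacting atoms form a ring of five atoms. What does it cost to reach that arrangement?

Energies are electronic, at B3LYP-D3(BJ)/def2-SVP; the barrier is counted from the complex of the two partners; each number in a solvent rests on single points at the gas-phase geometries and is set against the gas phase; 0.5 kcal/mol or less counts as about the same. The calculation gives this step a barrier of 13.0 kcal/mol in the gas phase. With the conductor-like model, acetonitrile lowers the barrier by 0.7 kcal/mol; toluene lowers it by 0.4 kcal/mol: the second counts as about the same as in the gas phase. The para-methoxyphenyl group stays on C2 through the step. With SMD, acetonitrile lowers the barrier by 1.0 kcal/mol; toluene lowers it by 0.6 kcal/mol. The trifluoromethyl group likewise stays on C7. The conductor-like model and SMD lie within 0.5 kcal/mol of each other in the barrier, for each solvent. By charge is meant the IAO charge. The labelled atoms are C2, N3 and N9 of the diazo compound and C5 and C7 of the alkyne, and at them C2-C5 and N9-C7 form, while the bonds C2-N3 and C5-C7 change in order and N3-N9 changes only in its computed order. Signs aside, the labelled atoms bear 0.13 e less charge at the transition state than at the reactant end of the path. In every 100 steps computed alike whose labelled atoms bear over 0.10 e less charge, signs aside, at the transition state, acetonitrile in the conductor-like model lowers the barrier in 31, raises it in 33 and leaves it about the same in 36: this step belongs to the 31 with the lower barrier; in SMD acetonitrile lowers this step's barrier.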